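We begin at the reactant end of the path, where every bond still stands as drawn. On the board we have `CC(C)[CH:3]=[C:7]=O.COC(=O)OC[CH:1]=[O:9]>>COC(=O)OC[C@H:1]1[C@H:3](C(C)C)[C:7](=O)[O:9]1`. The step drawn here, read from left to right, is a [2+2] cycloaddition of a ketene with a carbonyl compound to a beta-lactone.

Let us take the two molecules one at a time. In `CC(C)[CH:3]=[C:7]=O` the carbon C3 carries one hydrogen and an isopropyl group, and it is double-bonded to C7. C7 is in turn double-bonded to an oxygen atom without a label, so C7 has two double bonds and carries no hydrogen. In `COC(=O)OC[CH:1]=[O:9]` the carbon C1 is the aldehyde carbon: it carries one hydrogen, it is double-bonded to O9, and a methylene group joins it to the oxygen of a methyl carbonate.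

Now we draw the new connections. Two bonds form between the partners: C3-C1 and C7-O9. In the same step C3-C7 drops to a single bond, and C1-O9 drops to a single bond. The product `COC(=O)OC[C@@H:1]1[O:9][C:7](=O)[C@H:3]1C(C)C` holds a four-membered ring, with the isopropyl group and the methylene group on neighbouring ring carbons. Its ring runs through C1, C3, C7 and O9, and the oxygen without a label stays on C7 as a carbonyl oxygen.

What stands open for us is where the saddle point lies on the way and how high it stands. We fix our terms at this stage. Barriers are counted from the complex of the two partners; unless something else is named they are given in electronic energy, in the gas phase, at B3LYP-D3(BJ)/def2-SVP. The bond orders are of Wiberg's kind, in the IAO basis and the charges are IAO charges.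

Now we walk along the path from the reactant end. Where does the transition state lie? The transition state comes at 36% of the stretch of the path in which the bonds change. In the calculation the pairs to look at there are C3 with C1 and C7 with O9: at 36% of the stretch of the path in which the bonds change the electronic energy at B3LYP-D3(BJ)/def2-SVP in the gas phase is 22.8 kcal/mol above the complex of the two partners, with C3-C1 at 2.27 Å (bond order 0.33), C7-O9 at 1.84 Å (0.40).

How far have the two forming bonds changed at that saddle point? The two forming bonds have made 36% of their change in bond order at the transition state, on average: by that measure (under 40% early, over 60% late) it is early; where it lies on the way, in per cent of the stretch, is another measure.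

How high is the barrier? The calculation finds a barrier of 22.8 kcal/mol in electronic energy above the complex of the two partners at B3LYP-D3(BJ)/def2-SVP in the gas phase. Right beside it stands a barrier of 25.3 kcal/mol in electronic energy above the complex of the two partners at ωB97M-V/def2-TZVP//B3LYP-D3(BJ)/def2-SVP in the gas phase. Along the path the bonds change in one stage.

We stay with C3-C1 and C7-O9. Then, for the same two bonds, at 99% of the stretch of the path in which the bonds change the electronic energy at B3LYP-D3(BJ)/def2-SVP in the gas phase is 13.4 kcal/mol below the complex of the two partners, with C3-C1 at 1.62 Å (bond order 0.93), C7-O9 at 1.39 Å (0.97). At 99% of that stretch the path is not yet at its end: the energy there lies 19.0 kcal/mol above the minimum at the product end of the path. For the whole step the calculation gives a reaction energy in electronic energy between the minima at the two ends of the path at B3LYP-D3(BJ)/def2-SVP in the gas phase that comes to -32.4 kcal/mol.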